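`CC(=O)O[C:3]([CH:6]=[CH2:9])=[CH2:4].Clc1ccccc1[CH:7]=[O:2]`

C9-C7 forms and C4-O2 forms in `CC(=O)O[C:3]([CH:6]=[CH2:9])=[CH2:4].Clc1ccccc1[CH:7]=[O:2]>>CC(=O)O[C:3]1=[CH:6][CH2:9][C@@H:7](c2ccccc2Cl)[O:2][CH2:4]1`, and those are the two new bonds a sceptic has to see made. The other changes need checking too. C7-O2 drops to a single bond. C3-C4 drops to a single bond. C9-C6 drops to a single bond. C6-C3 rises to a double bond. The acetoxy group stays on C3, the chlorophenyl ring stays on C7, and C3, C6, C9, C7, O2 and C4 end up in one ring of six atoms. The step drawn here, read from left to right, is a hetero-Diels-Alder reaction of a diene with a heterodienophile. The transition state in the calculation is endo, and its reacting atoms form a ring of six atoms.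

What has to be known next? How high is the saddle point between these two ends? Above what is that height counted? Does the number stay put when the method changes? Any answer needs a convention: the setting, unless another is named: electronic energy, ωB97M-V/def2-TZVP//B3LYP-D3(BJ)/def2-SVP, the gas phase, with a barrier measured from the separated molecules.

So how high is it? The calculation finds a barrier of 23.5 kcal/mol above the separated molecules, in electronic energy at ωB97M-V/def2-TZVP//B3LYP-D3(BJ)/def2-SVP in the gas phase.

That count starts from partners with nothing between them, and a sceptic asks for the other starting point. The two partners also form a complex, a minimum of its own on the way in. The same saddle point carries a barrier of 28.7 kcal/mol above the complex of the two partners, in electronic energy at ωB97M-V/def2-TZVP//B3LYP-D3(BJ)/def2-SVP in the gas phase. How far apart do the two zeros lie at the level of the geometry? Counted from the complex of the two partners the barrier in electronic energy at B3LYP-D3(BJ)/def2-SVP in the gas phase is 7.3 kcal/mol higher than counted from the separated molecules. One caution: in a basis of this size each partner borrows the other's basis functions once the two are close, which lowers the complex and the transition state by a few kcal/mol against the separated molecules (basis-set superposition).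

Now the method comes under scrutiny. A fair test holds the structures fixed and lets only the energy evaluation vary. Here, with the saddle point and the minima on both sides kept as optimised at B3LYP-D3(BJ)/def2-SVP, the barrier in electronic energy above the separated molecules in the gas phase comes to 18.6 kcal/mol at B3LYP-D3(BJ)/def2-SVP, 27.7 kcal/mol at B3LYP/6-31G(d), 23.7 kcal/mol at M06-2X/def2-TZVP, 18.7 kcal/mol at PBE0-D3(BJ)/def2-TZVP and 23.5 kcal/mol at ωB97M-V/def2-TZVP. To begin, set against B3LYP-D3(BJ)/def2-SVP, B3LYP/6-31G(d)//B3LYP-D3(BJ)/def2-SVP raises the barrier, counted from the separated molecules, by 9.1 kcal/mol; both barriers are in electronic energy in the gas phase. Then, set against B3LYP-D3(BJ)/def2-SVP, M06-2X/def2-TZVP//B3LYP-D3(BJ)/def2-SVP raises the barrier, counted from the separated molecules, by 5.1 kcal/mol; both barriers are in electronic energy in the gas phase. Next, set against B3LYP-D3(BJ)/def2-SVP, PBE0-D3(BJ)/def2-TZVP//B3LYP-D3(BJ)/def2-SVP moves the barrier, counted from the separated molecules, by 0.1 kcal/mol: the two values count as about the same; both barriers are in electronic energy in the gas phase.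

Does a surrounding medium change the count? Going from the gas phase to a conductor-like polarizable continuum model of acetonitrile at B3LYP-D3(BJ)/def2-SVP, in electronic energy, moves the barrier, counted from the separated molecules, by 0.5 kcal/mol: the two values count as about the same. With the second model of that medium, going from the gas phase to the SMD (solvation model based on density) continuum model of acetonitrile at B3LYP-D3(BJ)/def2-SVP, in electronic energy, moves the barrier, counted from the separated molecules, by 0.2 kcal/mol: the two values count as about the same. Turning to the other solvent, going from the gas phase to a conductor-like polarizable continuum model of toluene at B3LYP-D3(BJ)/def2-SVP, in electronic energy, moves the barrier, counted from the separated molecules, by 0.2 kcal/mol: the two values count as about the same. Then, going from the gas phase to the SMD (solvation model based on density) continuum model of toluene at B3LYP-D3(BJ)/def2-SVP, in electronic energy, moves the barrier, counted from the separated molecules, by 0.2 kcal/mol: the two values count as about the same.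

One thing remains to ask: where does the step lead, once the ring of `CC(=O)OC1=CC[C@@H](c2ccccc2Cl)OC1` stands? The step shows a -17.9 kcal/mol reaction energy between the minima at the two ends of the path, in electronic energy at ωB97M-V/def2-TZVP//B3LYP-D3(BJ)/def2-SVP in the gas phase. The step has a -13.4 kcal/mol reaction energy between the minima at the two ends of the path, in electronic energy at B3LYP-D3(BJ)/def2-SVP in the gas phase.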